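The imine `[H]/[N:7]=[CH:4]\C` carries a methyl group and a hydrogen on its carbon C4 and a hydrogen on its nitrogen N7. The amine `C=[CH:8][CH2:5][NH2:3]` has a methylene carbon C5 that stands between the amino nitrogen N3 and the vinyl group, which is attached through C8. N3 bears H3 and a second hydrogen. The exchange is drawn as `[H]/[N:7]=[CH:4]\C.C=[CH:8][CH2:5][NH2:3]>>[NH:3]=[CH2:5].C=[CH:8][CH:4](C)[NH2:7]`. A comparison of the two sides shows what has to happen. The vinyl group leaves C5 and ends up on C4, and H3 leaves N3 and ends up on N7. Two bonds form, C8-C4 and H3-N7, and two break, C5-C8 and N3-H3. C5-N3 rises to a double bond and C4-N7 drops to a single bond. What remains of the amine is `[CH2:5]=[NH:3]`, and the imine has become the amine `C=[CH:8][CH:4](C)[NH2:7]`, with the methyl and vinyl groups both on C4. At the transition state the reacting atoms N7, C4, C8, C5, N3 and H3 form a ring of six atoms.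

From the structures alone, one would expect the following. The closed ring should let the whole exchange happen in one pericyclic-like event. The forecaster reasoned that no discrete intermediate would need to form. The forecaster concluded that the path should have a single stage. The forecaster argued that the barrier would have to pay for a cleaved carbon-carbon bond and a broken strong nitrogen-hydrogen bond. In return the forecaster expected only a modest gain from the new carbon-nitrogen double bond. The forecaster thought the methyl group on C4 would add a little to the cost. The forecaster reasoned that the reaction should be nearly thermoneutral because one imine and one amine would simply be exchanged for another pair. The transition state should then sit near the middle of the path. The forecaster reasoned that C8 would have to reach C4 before the loop closed enough for H3 to slide from N3 to N7 and for C5-C8 to let go. The forecaster expected C8-C4 to be the leading motion, with the hydrogen transfer lagging yet completing within the same stage.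

Following the path from the reactant end calls for two conventions. For the energies, what follows is electronic energy at B3LYP-D3(BJ)/def2-SVP in the gas phase wherever nothing else is named, with each barrier counted from the complex of the two partners. For the bonds, the bond orders are of Wiberg's kind, in the IAO basis.

How many stages does the path have? The blind forecast that the path would run in one stage holds: the path has a single stage. Where does the transition state lie? The transition state comes at 50% of the stretch of the path in which the bonds change. The forming and breaking bonds are what to look at there. 50% into the stretch of the path in which the bonds change, the electronic energy at B3LYP-D3(BJ)/def2-SVP in the gas phase stands at 59.4 kcal/mol above the complex of the two partners; C8-C4 is 1.93 Å long (bond order 0.52), H3-N7 is 1.13 Å long (0.62), C5-C8 is 1.77 Å long (0.67), N3-H3 is 1.47 Å long (0.30). This saddle point defines a barrier in electronic energy above the complex of the two partners at B3LYP-D3(BJ)/def2-SVP in the gas phase that comes to 59.4 kcal/mol. Beside it stands a barrier in electronic energy above the complex of the two partners at ωB97M-V/def2-TZVP//B3LYP-D3(BJ)/def2-SVP in the gas phase that comes to 69.3 kcal/mol. The blind forecast of 34.0 kcal/mol for the barrier in electronic energy above the complex of the two partners at B3LYP-D3(BJ)/def2-SVP in the gas phase lies 25.4 kcal/mol under the calculated value. The blind forecast that the transition state would be central holds: judged by how far the bond changes have come, the transition state is central.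

How do the bonds compare at the saddle point? C8-C4 is further along than C5-C8 at the transition state, and N3-H3 is further along than C5-C8 at the transition state. At the transition state, N3-H3 and H3-N7 are about equally far along.

Do the bonds change together or one after the other? Along the path N3-H3 changes before C5-C8. Along the path N3-H3 and H3-N7 change together. N3-H3 is half changed at 44% of the stretch of the path in which the bonds change, and C5-C8 is half changed at 60% of that stretch. One pair of bonds remains. The blind forecast that C8-C4 would change before N3-H3 along the path is one that the numbers lean against: they put N3-H3 ahead at the transition state, though not by enough on every measure for a firm call.

The next place to look lies further along the same stretch, where the same four bonds can be read once more. 98% into the stretch of the path in which the bonds change, the electronic energy at B3LYP-D3(BJ)/def2-SVP in the gas phase stands at 25.7 kcal/mol above the complex of the two partners; C8-C4 is 1.56 Å long (bond order 0.95), H3-N7 is 1.02 Å long (0.83), C5-C8 is 2.32 Å long (0.09), N3-H3 is 1.82 Å long (0.09). The point at 98% of that stretch is not the path's end: its energy stands 21.7 kcal/mol above the minimum at the product end of the path. The calculation arrives at a reaction energy of 4.0 kcal/mol in electronic energy between the minima at the two ends of the path at B3LYP-D3(BJ)/def2-SVP in the gas phase. At this level and between these minima, the result lies somewhat uphill of the forecast of a nearly thermoneutral reaction.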